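`O=c1o[cH:9][cH:5][cH:8][cH:6]1.N#C/[CH:3]=[CH:1]/Cl>>N#C[C@H:3]1[C@@H:6]2C(=O)O[C@@H:9]([CH:5]=[CH:8]2)[C@@H:1]1Cl`

`O=c1o[cH:9][cH:5][cH:8][cH:6]1.CO/[CH:1]=[CH:3]/C#N>>CO[C@@H:1]1[C@@H:9]2OC(=O)[C@@H:6]([CH:8]=[CH:5]2)[C@H:3]1C#N`

Read from left to right, both reactions drawn here are of one class: each is a Diels-Alder reaction of a 2-pyrone with an alkene.

One substituent separates the two drawings: the chloro member has a chlorine atom on C1 of the alkene, and the methoxy member has a methoxy group bonded through its oxygen to C1. Everything else is shared. The partner in both is the pyrone, a six-membered ring of five carbons and one oxygen. Its ring oxygen is bonded to the carbonyl carbon and to C9. Going round from C9, the ring carbons run C5, C8, C6, and C6 closes back onto the carbonyl carbon. The alkene has C3 and C1 joined by its double bond, with a cyano group on C3, trans to the substituent on C1. Two bonds form, C6-C3 and C9-C1, and none breaks as drawn. C3-C1 drops to a single bond, as do C6-C8 and C5-C9, and C8-C5 rises to a double bond. The changed group sits directly on an atom that gains a bond, the alkene carbon that bonds to C9. Each product is a bridged bicyclic lactone: a six-membered carbon ring with one double bond, spanned by the ester bridge. The substituent stays on C1 and the cyano group on C3.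

No lower barrier is named where the two lie within 1.0 kcal/mol; the barriers are given in electronic energy, all of them at B3LYP-D3(BJ)/def2-SVP; one set of geometries, from the gas phase, serves both media; for either member a barrier is the height above the separated molecules.

For the chloro member the barrier in the gas phase is 19.0 kcal/mol, for the methoxy member it is 23.1 kcal/mol: the chloro member has the lower barrier, by 4.1 kcal/mol.

In a conductor-like polarizable continuum model of acetonitrile the barrier is 19.5 kcal/mol for the chloro member and 26.2 kcal/mol for the methoxy member: the chloro member has the lower barrier, by 6.7 kcal/mol.

From the gas phase to the conductor-like model of acetonitrile the chloro member's barrier moves by +0.5 kcal/mol and the methoxy member's by +3.1 kcal/mol; with its sign, as the methoxy member's barrier less the chloro member's, the gap reads +4.1 kcal/mol and then +6.7 kcal/mol: a move of 2.6 kcal/mol.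

For the 183 pairs counted in this class, which 132 reactions make up, a gap moves by 0.6 kcal/mol in the median where a barrier moves by 0.6 kcal/mol (sizes alone), and by 1.2 kcal/mol or less in eight pairs of ten; where the gap is called in the gas phase, in 132 pairs, the order holds in the conductor-like model of acetonitrile in 114, turns in none and is too close to call in 18; this pair is one of those counted.

Where a further pair of the class comes in, the gap in the conductor-like model of acetonitrile is usually found within 1.2 kcal/mol of the gap in the gas phase; a barrier's own median move, 0.6 kcal/mol, does not exceed a gap's 0.6 kcal/mol; these numbers leave aside how near the continuum model comes to the truth.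

This pair's own move of the gap, 2.6 kcal/mol, lies beyond the 1.2 kcal/mol that covers eight cases of ten; the chloro member has the lower barrier in the gas phase and in the conductor-like model of acetonitrile alike: the order holds.

How often such an estimate holds was counted on some computed cases of the class; for further cases it may hold less often.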